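`C1CC1[C:5]([CH:1]=[CH2:6])=[CH2:3].O=[N+]([O-])[CH:4]=[CH2:2]`

Look at C5 in each diene. That is the one position that varies. In the cyclopropyl member, `[CH2:6]=[CH:1][C:5](=[CH2:3])C1CC1`, C5 carries a three-membered carbon ring. In the methylsulfonyl member, `C=CC(=C)S(C)(=O)=O`, it carries a sulfur with two doubly bonded oxygens and a methyl. In the bromo member, `C=CC(=C)Br`, it carries a single bromine. In the acetoxy member, `C=CC(=C)OC(C)=O`, it carries an oxygen that leads on to a carbonyl carbon with its methyl. The partner stays the same throughout: nitroethylene, `[CH2:2]=[CH:4][N+](=O)[O-]`, with the nitro group on C4 and a bare methylene at C2.

Now the skeleton, which is shared and labelled the same way in all four. C5 is an inner carbon of the diene. It has no hydrogen, and it is bonded to C1 and to the methylene end C3. C1 has one hydrogen and leads to the other methylene end, C6. The labelled reaction for the cyclopropyl member is `C1CC1[C:5]([CH:1]=[CH2:6])=[CH2:3].O=[N+]([O-])[CH:4]=[CH2:2]>>O=[N+]([O-])[C@H:4]1[CH2:6][CH:1]=[C:5](C2CC2)[CH2:3][CH2:2]1`.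

Two bonds form. C6-C4 forms, and C3-C2 forms. Nothing breaks outright; the other four bonds change order. C1-C5 rises to a double bond. C6-C1 drops to a single bond, C5-C3 drops to a single bond, and C4-C2 drops to a single bond. At the transition state of each member the reacting atoms form a ring of six atoms: C4, C6, C1, C5, C3, C2, in that order around.

In the product ring, C5 and C4 are three bonds apart whichever way round one counts. The varied group stands on an atom bonded directly to C3, and C3 is the end that joins the bare C2. The nitro-bearing C4 joins C6, the end reached from C5 through C1.

Sorting by what touches C5: carbon for cyclopropyl, sulfur for methylsulfonyl, bromine for bromo, oxygen for acetoxy. That makes four groups with four different attached elements. Methylsulfonyl and acetoxy both hold doubly bonded oxygen, on the sulfur in one and on the carbonyl carbon in the other. Cyclopropyl holds carbon and hydrogen alone. Bromo is the one group made of a single atom.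

What would the structures alone lead one to say about the barriers? The forecaster reasoned that the nitro group would make the alkene partner strongly electron-poor. It thought that the barrier would hang chiefly on how well the diene gives electrons to that partner. The group on C5 should tune this directly, since C5 belongs to the conjugated diene. The cyclopropyl group was thought to be a genuine donor through its ring orbitals, and it should give the lowest barrier. The acetoxy group should donate through the oxygen lone pair. The forecaster reasoned that the acyl carbonyl would pull on that same pair and leave moderate net donation, good for second place. Bromine should be close to neutral or slightly deactivating, and the forecaster expected third place for it. The methylsulfonyl group should act as a strong acceptor. The forecaster expected that this would weaken the diene's donation and give the highest barrier of the four.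

So how high is each barrier? What follows is electronic energy at ωB97M-V/def2-TZVP on geometries from B3LYP-D3(BJ)/def2-SVP in the gas phase wherever nothing else is named, with each barrier counted from the separated molecules. The blind forecast that the barriers would rise in the order the cyclopropyl member, the acetoxy member, the bromo member and the methylsulfonyl member does not hold: in rising order of the barrier in electronic energy above the separated molecules at ωB97M-V/def2-TZVP//B3LYP-D3(BJ)/def2-SVP in the gas phase: the cyclopropyl member, 12.9 kcal/mol, and the acetoxy member, 13.3 kcal/mol, and the methylsulfonyl member, 13.7 kcal/mol, about the same; the bromo member, 15.4 kcal/mol. The barriers span a range of 2.5 kcal/mol between the lowest and the highest value of the barrier in electronic energy above the separated molecules at ωB97M-V/def2-TZVP//B3LYP-D3(BJ)/def2-SVP in the gas phase in the series.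

Next question: how much energy does each member release on closing the ring? In rising order of the reaction energy in electronic energy between the separate, relaxed molecules of the two sides at ωB97M-V/def2-TZVP//B3LYP-D3(BJ)/def2-SVP in the gas phase: the methylsulfonyl member, -54.4 kcal/mol; the acetoxy member, -53.3 kcal/mol; the bromo member, -51.7 kcal/mol, and the cyclopropyl member, -51.7 kcal/mol, about the same.

On to the geometry. Each saddle point has two distances worth writing down, one for each new bond. The optimised saddle point with the cyclopropyl group on C5 carries lengths of 2.52 Å for C6-C4 and 2.09 Å for C3-C2 at the transition state of the cyclopropyl member. Moving to the sulfur group, C3-C2 at the transition state of the methylsulfonyl member, 2.10 Å, is shorter than C6-C4, 2.48 Å. With bromine on C5, C6-C4 at the transition state of the bromo member, 2.46 Å, is longer than C3-C2, 2.12 Å. With oxygen on C5, C3-C2 at the transition state of the acetoxy member, 2.06 Å, is shorter than C6-C4, 2.49 Å.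

Distances are one measure of how the ring is closing, and bond orders are the other. Bond orders are Wiberg bond orders in the IAO basis, at B3LYP-D3(BJ)/def2-SVP. Reading each new bond as a share of its whole change, start with the cyclopropyl group on C5: C6-C4 stands at 20% of its change in bond order at the transition state of the cyclopropyl member, and C3-C2 stands at 43% of its change in bond order. For the sulfur group, C6-C4 stands at 24% of its change in bond order at the transition state of the methylsulfonyl member, and C3-C2 stands at 42% of its change in bond order. With bromine on C5, C6-C4 stands at 24% of its change in bond order at the transition state of the bromo member, and C3-C2 stands at 42% of its change in bond order. With oxygen on C5, C6-C4 stands at 23% of its change in bond order at the transition state of the acetoxy member, and C3-C2 stands at 46% of its change in bond order.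

One last thing to note down is where the saddle point sits on the path. The transition state is early in all four members.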